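Start with the left side of `COC(=O)[C:7](/[CH:4]=[N:1]/c1cccc(F)c1)=[N+:8]=[N-:2]>>COC(=O)[c:7]1[cH:4][n:1](-c2cccc(F)c2)[n:2][n:8]1`. C7 carries the methyl ester group and has two further neighbours, C4 and N8. N8 is the middle nitrogen of the diazo unit, drawn with a positive charge, and N2 is its terminal nitrogen, drawn with a negative charge. C4 bears one hydrogen and is double-bonded to N1, and N1 carries a phenyl ring with fluorine in the meta position. The atoms N1, C4, C7, N8 and N2 thus make an open chain with N1 at one end and N2 at the other.

What has to happen to that chain? On the right side the same five atoms stand in a five-membered ring, and the one bond drawn as new is N1-N2. The ester group stays on C7, and the fluorophenyl ring stays on N1, now a ring nitrogen. As drawn, from left to right, this step is a ring closure of an alpha-diazoimine to a 1,2,3-triazole.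

Where does the saddle point of this closure come from? Its geometry and those of the minima on both sides were optimised at B3LYP-D3(BJ)/def2-SVP, and each further level below is a single point on those geometries.

How high is the barrier at the geometry's own level? Barriers are counted from the reactant at its lowest located minimum; unless something else is named they are given in electronic energy, in the gas phase, at B3LYP-D3(BJ)/def2-SVP. Closing the ring costs a barrier of 7.4 kcal/mol in electronic energy above the reactant at its lowest located minimum at B3LYP-D3(BJ)/def2-SVP in the gas phase.

What do the single points give for this saddle point? The first of them brings a barrier of 8.0 kcal/mol in electronic energy above the reactant at its lowest located minimum at B3LYP/def2-SVP//B3LYP-D3(BJ)/def2-SVP in the gas phase. With a change of basis set comes a barrier of 7.3 kcal/mol in electronic energy above the reactant at its lowest located minimum at B3LYP/6-31G(d)//B3LYP-D3(BJ)/def2-SVP in the gas phase. Turning to another functional, the calculation has a barrier of 9.1 kcal/mol in electronic energy above the reactant at its lowest located minimum at ωB97X-D/def2-SVP//B3LYP-D3(BJ)/def2-SVP in the gas phase. The last single point, with a further functional and basis set, brings a barrier of 9.9 kcal/mol in electronic energy above the reactant at its lowest located minimum at ωB97M-V/def2-TZVP//B3LYP-D3(BJ)/def2-SVP in the gas phase.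

What separates the two sides of the step, the open chain and the finished triazole? The geometry's own level assigns the step a -13.2 kcal/mol reaction energy in electronic energy between the separate, relaxed molecules of the two sides at B3LYP-D3(BJ)/def2-SVP in the gas phase. The single points then bring a -12.5 kcal/mol reaction energy in electronic energy between the separate, relaxed molecules of the two sides at B3LYP/def2-SVP//B3LYP-D3(BJ)/def2-SVP in the gas phase and a -13.6 kcal/mol reaction energy in electronic energy between the separate, relaxed molecules of the two sides at B3LYP/6-31G(d)//B3LYP-D3(BJ)/def2-SVP in the gas phase. The remaining two levels bring a -18.9 kcal/mol reaction energy in electronic energy between the separate, relaxed molecules of the two sides at ωB97X-D/def2-SVP//B3LYP-D3(BJ)/def2-SVP in the gas phase and a -17.8 kcal/mol reaction energy in electronic energy between the separate, relaxed molecules of the two sides at ωB97M-V/def2-TZVP//B3LYP-D3(BJ)/def2-SVP in the gas phase.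

How far does each single point stand from the barrier at the geometry's own level? Taking the levels in the same order, we begin with the first: in electronic energy in the gas phase, the change from B3LYP-D3(BJ)/def2-SVP to B3LYP/def2-SVP//B3LYP-D3(BJ)/def2-SVP moves the barrier, counted from the reactant at its lowest located minimum, by 0.6 kcal/mol, which counts as about the same. For the change of basis set, in electronic energy in the gas phase, the change from B3LYP-D3(BJ)/def2-SVP to B3LYP/6-31G(d)//B3LYP-D3(BJ)/def2-SVP moves the barrier, counted from the reactant at its lowest located minimum, by 0.1 kcal/mol, which counts as about the same (this shift includes the effect of dropping the dispersion correction). Among the other two levels, in electronic energy in the gas phase, the change from B3LYP-D3(BJ)/def2-SVP to ωB97X-D/def2-SVP//B3LYP-D3(BJ)/def2-SVP raises the barrier, counted from the reactant at its lowest located minimum, by 1.7 kcal/mol. And for the last single point on these geometries, in electronic energy in the gas phase, the change from B3LYP-D3(BJ)/def2-SVP to ωB97M-V/def2-TZVP//B3LYP-D3(BJ)/def2-SVP raises the barrier, counted from the reactant at its lowest located minimum, by 2.5 kcal/mol.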